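Two molecules meet here, and the groups on their reacting atoms can be read straight off the drawing. The nitrile oxide `Br[C:3]#[N+:5][O-:8]` has bromine on its carbon end C3, N5 in the middle and the oxygen O8 at the other end. The alkene `C[C:4](C)=[CH:1]c1ccccc1F` has two methyl groups on C4. Its other alkene carbon, C1, bears one hydrogen and a phenyl ring, and that ring carries fluorine on the position next to its point of attachment.

Which atom of the nitrile oxide goes to which alkene carbon? There are two answers, and each makes two new bonds and closes a ring of five atoms. On the path named methyl-bearing carbon at oxygen, `Br[C:3]#[N+:5][O-:8].C[C:4](C)=[CH:1]c1ccccc1F>>C[C:4]1(C)[O:8][N:5]=[C:3](Br)[C@@H:1]1c1ccccc1F`, C3-C1 forms and O8-C4 forms, giving `CC1(C)ON=C(Br)[C@@H]1c1ccccc1F`. On the path named methyl-bearing carbon at carbon, `Br[C:3]#[N+:5][O-:8].C[C:4](C)=[CH:1]c1ccccc1F>>C[C:4]1(C)[C:3](Br)=[N:5][O:8][C@@H:1]1c1ccccc1F`, C3-C4 forms and O8-C1 forms, giving `C[C:4]1(C)[C:3](Br)=[N:5][O:8][C@@H:1]1c1ccccc1F`. In both products C1-C4 drops to a single bond and C3-N5 drops from a triple to a double bond. The two rings differ in the neighbour of the ring oxygen: the dimethyl carbon in the one, the aryl-bearing carbon in the other.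

What should decide between the two? The forecaster reasoned that the new carbon-carbon bond would need the closest approach of the partners. It thought that the small oxygen end would tolerate a carbon with two methyl groups. The forecaster expected that C3 with its bromine would press against both methyl groups on the way to C4. At C1 it expected just a hydrogen and a twistable aryl ring. The forecaster argued that the orbital effects of the aryl ring and the methyl groups would roughly cancel. The forecaster expected that the path named methyl-bearing carbon at oxygen would have the lower barrier. It also guessed a definite size for the gap between the two barriers.

The setting, unless another is named: electronic energy, ωB97M-V/def2-TZVP//B3LYP-D3(BJ)/def2-SVP, the gas phase, with a barrier measured from the separated molecules. The blind forecast that the methyl-bearing carbon at oxygen path would have the lower barrier holds: the barrier in electronic energy above the separated molecules at ωB97M-V/def2-TZVP//B3LYP-D3(BJ)/def2-SVP in the gas phase on the methyl-bearing carbon at oxygen path, 9.3 kcal/mol, is lower than that on the methyl-bearing carbon at carbon path, 12.9 kcal/mol. On the size of the gap, the blind forecast of 2.5 kcal/mol for the gap by which the methyl-bearing carbon at oxygen path would lie below the other, both barriers taken in electronic energy above the separated molecules at ωB97M-V/def2-TZVP//B3LYP-D3(BJ)/def2-SVP in the gas phase, came out 1.1 kcal/mol too small, which counts as a hit.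

What do the two saddle points look like? The optimised structures answer with the forming bonds. One has lengths of 2.26 Å for C3-C1 and 2.44 Å for O8-C4 at the transition state of the methyl-bearing carbon at oxygen path. The other has lengths of 2.28 Å for C3-C4 and 2.45 Å for O8-C1 at the transition state of the methyl-bearing carbon at carbon path.

With both structures in view, the two paths can be set side by side: the methyl-bearing carbon at oxygen path is favoured over the methyl-bearing carbon at carbon path, of the paths computed. The barrier in electronic energy above the separated molecules at ωB97M-V/def2-TZVP//B3LYP-D3(BJ)/def2-SVP in the gas phase of the methyl-bearing carbon at carbon path lies 3.6 kcal/mol above that of the methyl-bearing carbon at oxygen path.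

How far have the bonds come at these saddle points? Bond orders are Wiberg bond orders in the IAO basis, at B3LYP-D3(BJ)/def2-SVP. The transition state is early in both paths. Across the pair, the two paths are about the same in the mean share of their change in bond order that the two forming bonds have made and the synchronicity, all at the transition state.

The two products remain to be compared, with their different ring neighbours. The reaction energy in electronic energy between the separate, relaxed molecules of the two sides at ωB97M-V/def2-TZVP//B3LYP-D3(BJ)/def2-SVP in the gas phase on the methyl-bearing carbon at oxygen path, -60.9 kcal/mol, is lower than that on the methyl-bearing carbon at carbon path, -58.2 kcal/mol.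

A last question is how high the two barriers stand at the level used for the geometries, where the barrier in electronic energy above the separated molecules at B3LYP-D3(BJ)/def2-SVP in the gas phase on the methyl-bearing carbon at carbon path, 6.8 kcal/mol, is higher than that on the methyl-bearing carbon at oxygen path, 4.3 kcal/mol.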